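What sits on the reacting atoms can be read off the reaction as drawn: `C[c:3]1[cH:2][cH:5]c(=O)o[cH:6]1.COB(OC)[C:4]#[CH:7]>>COB(OC)[C:4]1=[CH:7][C@H:6]2OC(=O)[C@@H:5]1[CH:2]=[C:3]2C`.

As drawn, from left to right, this step is a Diels-Alder reaction of a 2-pyrone with an alkyne.

Which molecule carries the ring? It is `C[c:3]1[cH:2][cH:5]c(=O)o[cH:6]1`, a six-membered ring of five carbons and one oxygen. A carbonyl group sits on the ring carbon beside that oxygen, and a methyl group sits on C3.

Which of its atoms react? The four ring carbons C5, C2, C3 and C6 do, and they form an unbroken chain in that order. C5 bears a hydrogen and is bonded to the carbonyl carbon. C6 bears a hydrogen and is bonded to the ring oxygen. C2 bears a hydrogen and lies between C5 and C3. C3 bears the methyl group and links C2 to C6.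

What does the partner bring? It is `[CH:7]#[C:4]B(OC)OC`, an alkyne with a hydrogen on C7. On C4 it has a boron atom, and that boron carries two methoxy groups.

Which bonds form? Two bonds form, C5-C4 and C6-C7. The boron-bearing carbon joins the ring carbon beside the carbonyl group, and the hydrogen-bearing alkyne carbon joins the ring carbon beside the ring oxygen.

Which bonds change their order? C4-C7 drops from a triple to a double bond. C5-C2 drops to a single bond, and C3-C6 drops to a single bond as well. C2-C3 rises to a double bond.

What is new in the product? In `COB(OC)[C:4]1=[CH:7][C@H:6]2OC(=O)[C@@H:5]1[CH:2]=[C:3]2C` a new six-membered ring of carbon atoms has closed, with two double bonds: one carries the boron group, the other the methyl group. The ester link of carbonyl carbon and ring oxygen now bridges this ring between C5 and C6, and each of these two atoms bears a hydrogen and three single bonds to ring atoms.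

Counted from the separated molecules; in this class two molecules meet at the saddle point; all at B3LYP-D3(BJ)/def2-SVP, geometries and harmonic frequencies too, as ideal gases at 298.15 K and 1 atm each.

From electronic to Gibbs free energy a barrier adds three changes: zero-point energy, thermal enthalpy, and entropy times minus the temperature.

In electronic energy 13.5 kcal/mol, in free energy 27.1 kcal/mol: this reaction's correction comes to +13.6 kcal/mol.

The entropy term alone comes to +13.2 kcal/mol: at the saddle point two molecules move as one unit, and free motion has turned into vibration.

157 reactions of the class are counted: their median correction is +13.5 kcal/mol, and four of five run from +12.4 kcal/mol to +14.8 kcal/mol; here it lies inside that range.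

What to try on a further reaction of the class: add 13.5 kcal/mol, allow a margin of 1.3 kcal/mol; at least four cases in five stayed inside that.

For this reaction the sum is 27.0 kcal/mol, the computed barrier 27.1 kcal/mol: a gap of 0.1 kcal/mol, inside the margin.

How often such an estimate holds was counted on some computed cases of the class; for further cases it may hold less often.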